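Question: for the step drawn below, which bonds change, where does the transition state lie, how high is it, and what is the reaction energy?

Answer: the reaction as drawn is `COC(=O)c1ccc([C:5]#[N+:4][C-:7](C)[CH:3]=[CH2:6])cc1>>COC(=O)c1ccc([C:5]2=[N:4][C:7](C)=[CH:3][CH2:6]2)cc1`. At the reactant end, the atoms C5, N4, C7, C3 and C6 form an open chain. C5 carries a benzene ring, and the ester group sits at the opposite position of that ring. C5 is triple-bonded to N4, which bears the formal positive charge. N4 is singly bonded to C7, which bears the formal negative charge and a methyl group. C7 is singly bonded to C3, and C3 is doubly bonded to the methylene end C6.

As drawn, from left to right, this step is a 1,5-electrocyclisation of a C-vinyl nitrile ylide.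

The product holds a five-membered ring and no formal charges. In it, C5 bears the benzene ring and is doubly bonded to N4, C7 carries the methyl group, and C6 is a ring methylene between C3 and C5. One bond forms: C5-C6 is the new bond, and it closes the ring. As drawn, C3-C6 drops to a single bond, C7-C3 rises to a double bond, and C5-N4 goes from triple to double.

In what comes, energies are given in electronic energy at B3LYP-D3(BJ)/def2-SVP in the gas phase and a barrier is counted from the minimum at the reactant end of the path, unless something else is named. Further, the bond orders are of Wiberg's kind, in the IAO basis.

The atoms to watch are C5 and C6, the two ends of the open chain. 3% of the way along the stretch of the path in which the bonds change, the electronic energy at B3LYP-D3(BJ)/def2-SVP in the gas phase lies 7.0 kcal/mol above the minimum at the reactant end of the path; C5-C6 measures 2.78 Å (bond order 0.13).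

Where does the transition state lie? The transition state comes at 32% of the stretch of the path in which the bonds change.

How far has the bond change come there? Judged by how far the bond change has come at the transition state, 24% (under 40% early, over 60% late), the transition state is early; the per cent of the stretch says where it lies on the way, which is another measure.

How high is the transition state? The calculation gives a barrier of 10.2 kcal/mol above the minimum at the reactant end of the path, in electronic energy at B3LYP-D3(BJ)/def2-SVP in the gas phase. Beside it stands a barrier of 8.0 kcal/mol above the minimum at the reactant end of the path, in electronic energy at ωB97M-V/def2-TZVP//B3LYP-D3(BJ)/def2-SVP in the gas phase.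

The path has a single stage.

By what point of the stretch has the new ring bond made half of its change? C5-C6 has made half of its change by 51% of the stretch of the path in which the bonds change.

What length and bond order does C5-C6 reach toward the close of the stretch? 99% of the way along the stretch of the path in which the bonds change, the electronic energy at B3LYP-D3(BJ)/def2-SVP in the gas phase lies 31.0 kcal/mol below the minimum at the reactant end of the path; C5-C6 measures 1.67 Å (bond order 0.96).

From the point at 99% of that stretch the energy has 14.7 kcal/mol yet to fall to the minimum at the product end of the path. The calculation puts the step at a reaction energy of -45.7 kcal/mol between the minima at the two ends of the path, in electronic energy at B3LYP-D3(BJ)/def2-SVP in the gas phase. B3LYP-D3(BJ)/def2-SVP puts this step's reaction energy too high: on the same geometries ωB97M-V/def2-TZVP gives -54.0 kcal/mol.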